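`Cl[C:1]#[N+:5][N-:4]c1ccccc1.c1coc([C:2]#[N:9])n1`

In the structures as drawn, a chlorine atom sits on C1 and a phenyl ring on N4, with N5 between these two atoms, and C1-N5 is written as a triple bond. In the second molecule, C2 is triple-bonded to N9 and carries an oxazole ring, attached through the ring carbon that lies between its oxygen and its nitrogen. Partner A is `Cl[C:1]#[N+:5][N-:4]c1ccccc1`, which bears C1, N4 and N5, and partner B is `[N:9]#[C:2]c1ncco1`, which bears C2 and N9. The whole change is written `Cl[C:1]#[N+:5][N-:4]c1ccccc1.c1coc([C:2]#[N:9])n1>>Cl[c:1]1[n:5][n:4](-c2ccccc2)[c:2](-c2ncco2)[n:9]1`.

As drawn, from left to right, this step is a 1,3-dipolar cycloaddition of a nitrile imine to a nitrile.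

Two bonds form, C1-N9 and N4-C2, and the product holds a new five-membered ring with chlorine on C1, phenyl on N4 and the oxazole ring on C2. Each of these three groups therefore stands directly on a reacting atom. No bond is drawn as breaking; C1-N5 and N9-C2 are triple on the left and ring bonds on the right. Several matters remain open. How far apart do the atoms of each new bond stand at the saddle point, and how far has each bond come there? What becomes of the bonds already present? Which pairing of frontier orbitals across the two partners has the narrower gap, and what does it cost to bend each partner into shape? How high is the barrier, and where does the step end?

The optimised saddle point, characterised by a single imaginary frequency of 288i cm-1, has 2.11 Å for C1-N9 and 2.36 Å for N4-C2 at the transition state. The finished ring has a C1-N9 distance of 1.35 Å at the product end of the path and an N4-C2 distance of 1.37 Å.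

Progress along each bond needs a convention: the bond orders are of Wiberg's kind, in the IAO basis and the charges are IAO charges, at B3LYP-D3(BJ)/def2-SVP. The bond order of C1-N9 at the transition state, 0.28, is larger than that of N4-C2, 0.17. In terms of progress, C1-N9 stands at 21% of its change in bond order at the transition state, and N4-C2 stands at 14% of its change in bond order. The bonds already present in the partners show a C1-N5 bond order of 1.98, an N9-C2 bond order of 2.60 and an N5-N4 bond order of 1.38. On average the two forming bonds stand at 17% of their change in bond order, and the transition state is early. Along the path the bonds change in one stage, with a synchronicity of 0.79 at the transition state.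

Across the two partners, the frontier orbitals can pair in two ways. The gap from the HOMO of partner A to the LUMO of partner B at B3LYP-D3(BJ)/def2-SVP, 4.1 eV, is smaller than the gap from the HOMO of partner B to the LUMO of partner A at B3LYP-D3(BJ)/def2-SVP, 5.3 eV.

The cost of shaping the partners comes next, and with it the energies. Energies are given in electronic energy at ωB97M-V/def2-TZVP//B3LYP-D3(BJ)/def2-SVP in the gas phase, unless something else is named, and a barrier is counted from the complex of the two partners. The electronic distortion energy of partner B at B3LYP-D3(BJ)/def2-SVP in the gas phase, 2.7 kcal/mol, is smaller than that of partner A, 11.2 kcal/mol. Once distorted, the two partners meet with an electronic interaction energy of -12.1 kcal/mol between the two distorted partners at the transition state at B3LYP-D3(BJ)/def2-SVP in the gas phase.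

The climb to the saddle point comes out as an 11.4 kcal/mol barrier in electronic energy above the complex of the two partners at ωB97M-V/def2-TZVP//B3LYP-D3(BJ)/def2-SVP in the gas phase. The step ends with a reaction energy of -84.5 kcal/mol in electronic energy between the minima at the two ends of the path at ωB97M-V/def2-TZVP//B3LYP-D3(BJ)/def2-SVP in the gas phase.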